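Every bond in these molecules stays in place on both sides of the step, and the start and end are drawn alike. The step, each time, is the passage of two joined aromatic rings through one plane. I want to read each axis from the drawing first, listing the four ring atoms that flank it and then pairing them across the plane. Behind geometries and energies stands OrbMol v2, a neural network potential. Here are the three frameworks.

Case A, `CCCC[S@@+]([O-])c1sc2nc(-c3nc(C)cs3)[cH:3][c:8](-[c:6]3[n:2]([CH3:1])c(C)n[cH:5]3)[c:4]2c1N`, hangs a methylated imidazole ring from a thienopyridine core, and that core also carries an amino group, a butyl sulfoxide and a methylthiazole ring. Around C6-C8 of case A, C5 bears a hydrogen, N2 bears a methyl group, C3 bears a hydrogen and C4 belongs to a fused ring.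

Case B, `CC1(C)CCC(C)(C)c2c1c[c:11](C)[c:9](-[n:14]1[c:10](C(F)(F)[F:12])nc3cc(C(=O)O)cn[c:16]31)[cH:13]2`, joins an imidazopyridine through a ring nitrogen to a tetrahydronaphthalene whose saturated ring holds four methyl groups, and the pyridine ring carries a carboxylic acid. Next to the axis of case B, C10 bears a trifluoromethyl group, C16 belongs to a fused ring, C11 bears a methyl group and C13 bears a hydrogen.

Case C, `c1ccc(-c2c[n:20]3c(n2)s[cH:18][c:21]3-[c:24]2[c:17]([CH3:23])ccc[cH:22]2)cc1`, sets a methylphenyl ring on an imidazothiazole, with a phenyl group at the far end of that fused system. Next to the axis of case C, C17 bears a methyl group, C22 bears a hydrogen, N20 belongs to a fused ring and C18 bears a hydrogen.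

How do the barriers rank across these three? Take the passage through the plane one molecule at a time, starting with the thienopyridine. At the saddle point N2 of case A faces C3 and C5 faces C4. In the form it leaves the twist of one ring against the other of case A is about 70°, at the saddle point 14°, in the form it reaches about 55°. At the saddle point, where N2 of case A meets C3, H1···H3 is down to 2.00 Å.

The tetrahydronaphthalene turns about a bond from a ring nitrogen to a ring carbon, whereas the other two turn about a bond between carbons. At the saddle point C10 of case B faces C13 and C16 faces C11. In the form it leaves the angle between the two ring planes of case B is about 75°, at the transition state 4°, in the form it reaches about 75°. Where C10 of case B passes C13, F12···H13 closes to 2.01 Å in the transition state.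

In the imidazothiazole, the ring sulfur sits one bond beyond C18. Going through the plane brings C17 of case C past C18 and C22 past N20. In the form it leaves the twist of one ring against the other of case C is about 50°, at the transition state 0°, in the form it reaches about 55°. Where C17 of case C passes C18, the nearest approach is H23···H18 at 1.99 Å.

Now for the energies, with the pairs in mind. Barriers count from the starting form, in gas-phase electronic energy. The calculation returns a 7.9 kcal/mol barrier for case C, alongside a climb of 14.0 kcal/mol to the saddle point for case A. The tetrahydronaphthalene needs a barrier of 27.7 kcal/mol for case B. Each barrier comes from one starting conformer only. The second minimum of case A sits 2.0 kcal/mol above the first. Ranked by rising barrier: case C, case A, case B. The end minus the start of case B is 0.0 kcal/mol, too little to call one the lower. These are different molecules, so a gap in barrier need not come from the axis alone. The end minus the start of case C comes to 0.0 kcal/mol, and the two count as level. Each molecule has a single located transition state here, and more may exist. For the next analogue I will draw the flanking atoms first and pair them across the plane in the same way. The potential approximates ωB97M-V in def2-TZVPD.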